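As drawn, the reaction is `C[Si](C)(C)[C@@:8]1(C)[CH:9]=[CH:2][CH2:1]1>>C[Si](C)(C)/[C:8](C)=[CH:9]\[CH:2]=[CH2:1]`.

As drawn, from left to right, this step is an electrocyclic ring opening of a cyclobutene.

Which groups sit on or next to the reacting atoms? C8 carries a trimethylsilyl group and a methyl group. The silicon atom of that group bears three methyl groups of its own and is bonded directly to C8. With these two substituents and its two ring neighbours, C9 and C1, C8 is a quaternary carbon, and it is drawn as a stereocentre. C9 and C2 each bear one hydrogen, and C1 bears two hydrogens. None of these three atoms carries any other substituent.

What does the ring of the reactant contain? The ring has four carbon atoms and one double bond.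

Where do the atoms of that ring stand? The double bond joins C9 to C2. The remaining ring bonds are the single bonds C2-C1, C8-C1 and C8-C9.

Which bond breaks? C8-C1 breaks, and it is the one bond of the step that does so. This bond joins the quaternary carbon to the methylene carbon. No two atoms become bonded that stood apart in the reactant.

What becomes of the other ring bonds? C8-C9 rises to a double bond. C2-C1 rises to a double bond. C9-C2 drops to a single bond. None of the bonds to the trimethylsilyl group or to the methyl group is among those that change.

What is new in the product? It is an open-chain diene with C8 and C1 at the ends of its four-carbon chain. C8 is now a doubly bonded carbon that bears the trimethylsilyl and methyl groups, and its stereocentre is gone. C1 is now a terminal methylene carbon.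

Counted from the reactant at its lowest located minimum; in this class one molecule passes through the saddle point; all at B3LYP-D3(BJ)/def2-SVP, geometries and harmonic frequencies too, as an ideal gas at 298.15 K and 1 atm. The Gibbs free energy of activation is the electronic barrier plus the changes in zero-point energy and thermal enthalpy, plus the entropy term, which is minus the temperature times the change in entropy. In electronic energy 29.1 kcal/mol, in free energy 27.4 kcal/mol: this reaction's correction comes to -1.7 kcal/mol. By itself the entropy term is -0.1 kcal/mol: on one molecule's way to the saddle point, translation and nearly all rotation stay as they were. In the 208 reactions counted for this class the median correction is -1.8 kcal/mol, four in five from -2.5 kcal/mol to -1.3 kcal/mol; here it lies inside that range. What to try on a further reaction of the class: take off 1.8 kcal/mol, allow a margin of 0.7 kcal/mol; at least four cases in five stayed inside that. For this reaction the median correction gives 27.3 kcal/mol, the computed barrier 27.4 kcal/mol: a gap of 0.1 kcal/mol, inside the margin.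

How often such an estimate holds was counted on some computed cases of the class; for further cases it may hold less often.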